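What can be read off the drawings before any energy is asked for? The ylide `C/[N+:1]([CH2-:3])=[CH:5]/C#N` has a positively charged N1 that carries a methyl group, a formally anionic, unsubstituted methylene end C3, and a second end C5 that bears a cyano group. The alkyne `C[C:2]#[C:6]C=O` has a methyl group on C2 and a formyl group on C6. In the product `C[N:1]1[CH2:3][C:2](C)=[C:6](C=O)[C@@H:5]1C#N` C5-C6 forms and C3-C2 forms, so a five-membered ring closes with N1 in it. The formyl group stays next to the ring double bond, and C5 is the one stereocentre.

How high should the climb be? The forecaster reasoned that such a ylide should be a very reactive, nucleophilic dipole. It reasoned that the formyl group would pull electron density from C6 and make the alkyne a willing partner, while the methyl group on C2 was thought to add a small cost. The cyano group on C5 was expected to spread out the negative charge and to temper the ylide, so the forecaster concluded that the barrier should be low without vanishing. For the reaction energy the forecaster argued that one pi bond of the alkyne and the ylide's pi system would be traded for two carbon-carbon sigma bonds. It reasoned that the conjugation with the aldehyde would be kept, so the step should be strongly downhill.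

Before a number can mean anything, its convention has to be known: energies are given in electronic energy at ωB97M-V/def2-TZVP//B3LYP-D3(BJ)/def2-SVP in the gas phase, unless something else is named, and a barrier is counted from the separated molecules. For this saddle point the calculation finds a barrier in electronic energy above the separated molecules at ωB97M-V/def2-TZVP//B3LYP-D3(BJ)/def2-SVP in the gas phase that comes to -0.1 kcal/mol. On the barrier, the blind forecast of 8.0 kcal/mol for the barrier in electronic energy above the separated molecules at ωB97M-V/def2-TZVP//B3LYP-D3(BJ)/def2-SVP in the gas phase was 8.1 kcal/mol too high. The other end of the step has a reaction energy in electronic energy between the separate, relaxed molecules of the two sides at ωB97M-V/def2-TZVP//B3LYP-D3(BJ)/def2-SVP in the gas phase that comes to -79.8 kcal/mol. The blind forecast of -55.0 kcal/mol for the reaction energy in electronic energy between the separate, relaxed molecules of the two sides at ωB97M-V/def2-TZVP//B3LYP-D3(BJ)/def2-SVP in the gas phase was 24.8 kcal/mol too high.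

Which number, then, is the barrier? That depends on the kind of energy. As a start, going from electronic energy to electronic energy with zero-point energy at B3LYP-D3(BJ)/def2-SVP in the gas phase raises the barrier, counted from the separated molecules, by 1.9 kcal/mol. With thermal terms the same saddle point shows a barrier in enthalpy above the separated molecules at ωB97M-V/def2-TZVP//B3LYP-D3(BJ)/def2-SVP in the gas phase that comes to 0.9 kcal/mol. Next comes a barrier in free energy (harmonic, 1 atm) above the separated molecules at ωB97M-V/def2-TZVP//B3LYP-D3(BJ)/def2-SVP in the gas phase that comes to 15.8 kcal/mol. How are the soft vibrations to be counted? In the treatment after Grimme each vibration's entropy lies between that of a harmonic oscillator and that of a free rotor, closer to the rotor the softer the vibration, while zero-point energy and enthalpy stay harmonic. Handled this way, the step has a barrier in free energy (low modes after Grimme, 1 atm) above the separated molecules at ωB97M-V/def2-TZVP//B3LYP-D3(BJ)/def2-SVP in the gas phase that comes to 15.5 kcal/mol. What remains is the standard state, and there the computed result is a barrier in free energy (low modes after Grimme, 1 M) above the separated molecules at ωB97M-V/def2-TZVP//B3LYP-D3(BJ)/def2-SVP in the gas phase that comes to 13.6 kcal/mol.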